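Look first at what the forecaster had in front of it: the structures, the bonds that change, the level of theory and the medium, and no number of the calculation at all. You start from the same place. Here is the reaction as drawn: `C[C:1]1=[CH:6][C@H:4]2[CH2:2][CH2:7][C@@H:10]1[C:9](C#N)=[C:8]2C>>C[c:1]1[cH:10][c:9](C#N)[c:8](C)[cH:4][cH:6]1.[CH2:7]=[CH2:2]`. As drawn, from left to right, this step is a retro-Diels-Alder loss of an alkene from a bicyclooctadiene to an arene.

What can you read off the drawing? C4 and C10 are the bridgeheads, and three bridges join them: C2 and C7, saturated; C1 and C6, with a double bond; C8 and C9, with a second double bond. The cyano group sits on C9, and methyl groups sit on C1 and C8. Two bonds break, C4-C2 and C10-C7. C2 and C7 leave as the alkene `C=C`, and the remaining carbons end up in the arene `Cc1ccc(C)c(C#N)c1`.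

What should that cost? The forecaster reasoned that both bonds would have to stretch before the new ring gave anything back. It expected the barrier to come from that stretching. And the two bonds themselves? The forecaster thought that the cyano group on C9 could stabilise the fragment near C10, but was probably mistaken, as that group would be conjugated with a radical or charge at C4, not at C10. It expected both bonds to be stretched well past a single bond, with C10-C7 the longer one. What about the look of the transition state? The forecaster judged that the bonds would be partly broken and the product ring unfinished there, and it concluded that the transition state would be central.

Now to the calculation, which locates a saddle point with a single imaginary frequency of 537i cm-1. Begin with the bond at C4. The reactant has a C4-C2 distance of 1.57 Å at the reactant end of the path, and the saddle point has a C4-C2 distance of 2.15 Å at the transition state. The forecast of 2.20 Å for C4-C2 was 0.05 Å too long, which counts as a hit. At C10 the optimised structures show a C10-C7 distance of 1.57 Å at the reactant end of the path, and the saddle point has a C10-C7 distance of 2.09 Å at the transition state. The forecast of 2.28 Å for C10-C7 was 0.19 Å too long. C10-C7 at the transition state, 2.09 Å, is shorter than C4-C2, 2.15 Å. The forecast that C10-C7 would be the longer bond does not hold. How is the motion shared out between them? Of the stretching of the two breaking bonds in the imaginary mode, C4-C2 makes up 45%; of the stretching of the two breaking bonds in the imaginary mode, C10-C7 makes up 55%.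

How high is that saddle point? Energies are given in electronic energy at ωB97M-V/def2-TZVP//B3LYP-D3(BJ)/def2-SVP in the gas phase and a barrier is counted from the reactant at its lowest located minimum, unless something else is named. The calculation arrives at a barrier of 37.8 kcal/mol above the reactant at its lowest located minimum, in electronic energy at ωB97M-V/def2-TZVP//B3LYP-D3(BJ)/def2-SVP in the gas phase. The blind forecast of 40.0 kcal/mol for the barrier in electronic energy above the reactant at its lowest located minimum at ωB97M-V/def2-TZVP//B3LYP-D3(BJ)/def2-SVP in the gas phase was 2.2 kcal/mol too high.

Next come the bond orders. By bond order is meant the Wiberg bond order in the IAO basis, by charge the IAO charge, at B3LYP-D3(BJ)/def2-SVP. For the two breaking bonds, the bond order of C4-C2 at the transition state, 0.44, and that of C10-C7, 0.48, are about the same. Around C4 the ring shows a bond order of 1.23 for C4-C6 at the transition state and a bond order of 1.21 for C4-C8. Around C10 it shows a bond order of 1.19 for C1-C10 and a bond order of 1.16 for C10-C9. The two bonds drawn double in the reactant carry a bond order of 1.62 for C6-C1 and a bond order of 1.51 for C9-C8. Between the two departing carbons stands a bond order of 1.44 for C7-C2.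

How far have the breaking bonds come? C4-C2 stands at 54% of its change in bond order, and C10-C7 stands at 51% of its change in bond order. On average the two breaking bonds stand at 52% of their change in bond order, with a synchronicity of 0.96 at the transition state. Along the path the bonds change in one stage. The blind forecast that the transition state would be central holds: this is a central transition state.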